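Let us start with what stands on the board, the two molecules as drawn: `O=[C:1]=[C:9](F)F` and `CC[C:4]#[CH:8]`. One of them has C1 carrying the oxygen and doubly bonded to C9, and C9 carries two fluorine atoms. Neither of these carbons has a hydrogen. The other molecule has C4 and C8 joined by a triple bond. C4 carries the ethyl group and C8 carries a hydrogen atom. That gives us four carbons with four different surroundings: a carbonyl carbon, a carbon with two fluorines, a carbon with an ethyl group and a carbon with a hydrogen.

Two new carbon-carbon bonds have to form, and these four carbons can pair up in two ways. C1 can bond to the substituted carbon C4, with C9 bonding to C8: `O=[C:1]=[C:9](F)F.CC[C:4]#[CH:8]>>CC[C:4]1=[CH:8][C:9](F)(F)[C:1]1=O`. This is the substituted carbon to carbonyl carbon path, and its new bonds are C1-C4 and C9-C8. Or C1 can bond to the unsubstituted carbon C8, with C9 bonding to C4: `O=[C:1]=[C:9](F)F.CC[C:4]#[CH:8]>>CC[C:4]1=[CH:8][C:1](=O)[C:9]1(F)F`. This is the unsubstituted carbon to carbonyl carbon path, and its new bonds are C1-C8 and C9-C4. Each product holds a four-membered ring. Walking round the ring of one product we meet C1, C9, C8 and C4, and round the other C1, C9, C4 and C8. On both paths C9-C1 drops to a single bond, and C4-C8, drawn triple in the reactant, is drawn double in the ring.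

A word on how we track the bonds: bond orders are Wiberg bond orders in the IAO basis, at B3LYP-D3(BJ)/def2-SVP. Three things are open now. At each transition state, which of the two new bonds has come further? How high is each barrier? And what sets the two saddle points apart?

Take the substituted carbon to carbonyl carbon path. Its optimised saddle point has 2.69 Å for C9-C8 and 1.90 Å for C1-C4 at the transition state of the substituted carbon to carbonyl carbon path. Of this pair, C1-C4 is further along than C9-C8 at the transition state of the substituted carbon to carbonyl carbon path.

Now we walk along the other path, where C1 meets C8. The calculation finds 2.79 Å for C9-C4 and 1.96 Å for C1-C8 at the transition state of the unsubstituted carbon to carbonyl carbon path. For this pair, at the transition state of the unsubstituted carbon to carbonyl carbon path, C1-C8 is further along than C9-C4.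

With both geometries on the board, we turn to the energies. Unless something else is named, barriers are counted from the separated molecules and given in electronic energy, in the gas phase, at ωB97M-V/def2-TZVP//B3LYP-D3(BJ)/def2-SVP. Setting the two paths side by side, going from the unsubstituted carbon to carbonyl carbon path to the substituted carbon to carbonyl carbon path raises the barrier in electronic energy above the separated molecules at ωB97M-V/def2-TZVP//B3LYP-D3(BJ)/def2-SVP in the gas phase by 2.0 kcal/mol, from 5.7 kcal/mol to 7.7 kcal/mol. Between the two, the unsubstituted carbon to carbonyl carbon path is favoured over the substituted carbon to carbonyl carbon path, of the paths computed.

Now to the saddle points themselves, one question at a time. How far have the forming bonds come on average? The mean share of their change in bond order that the two forming bonds have made at the transition state of the unsubstituted carbon to carbonyl carbon path, 21%, and that at the transition state of the substituted carbon to carbonyl carbon path, 24%, are about the same. And where do the saddle points stand along their paths? In the calculation, the transition state is early in both paths. How does the synchronicity compare? The synchronicity at the transition state of the substituted carbon to carbonyl carbon path, 0.44, is larger than that at the transition state of the unsubstituted carbon to carbonyl carbon path, 0.38.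

What about the products? Both hold the same atoms in a ring of the same size. In one the carbonyl carbon is bonded to the ring carbon with the ethyl group, and in the other the carbon with the two fluorines is. For the energy of each product against the starting molecules, the reaction energy in electronic energy between the separate, relaxed molecules of the two sides at ωB97M-V/def2-TZVP//B3LYP-D3(BJ)/def2-SVP in the gas phase on the unsubstituted carbon to carbonyl carbon path, -73.8 kcal/mol, and that on the substituted carbon to carbonyl carbon path, -73.2 kcal/mol, are about the same.

We close with the two barriers again, now from the method behind the geometries: the barrier in electronic energy above the separated molecules at B3LYP-D3(BJ)/def2-SVP in the gas phase on the substituted carbon to carbonyl carbon path, 3.3 kcal/mol, is higher than that on the unsubstituted carbon to carbonyl carbon path, 1.1 kcal/mol.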